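`C1C[N+:5]([O-:4])=[CH:6]C1.FC(F)C[C:2]#[CH:9]`

Five atoms make up the ring in which the bonds change, O4, N5 and C6 from one molecule and C9 and C2 from the other: `C1C[N+:5]([O-:4])=[CH:6]C1.FC(F)C[C:2]#[CH:9]>>FC(F)C[C:2]1=[CH:9][C@@H:6]2CCC[N:5]2[O:4]1`. The molecule with the oxygen is a cyclic nitrone. Its five-membered ring holds N5, C6 and three methylene groups; N5 carries a positive charge, O4 on it carries a negative one, and N5 is double-bonded to C6, which bears one hydrogen. The other molecule is a terminal alkyne. C9 is its end carbon and bears a hydrogen; C2, the inner carbon of the triple bond, bears a methylene group that leads on to a difluoromethyl group. Two bonds form: C6 joins C9 in the new bond C6-C9, and O4 joins C2 in the new bond O4-C2. C6-N5 drops to a single bond, and C9-C2 goes from triple to double. The product carries a new five-membered ring with oxygen and nitrogen side by side; N5 and O4 are now uncharged, and C6 is a stereocentre.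

We have computed 55 reactions of this reaction's class ourselves and counted them into a card (the numbers of one class's reactions, counted together); as drawn, each of them is a 1,3-dipolar cycloaddition of a nitrone to an alkyne; they all pair a nitrone with a terminal alkyne; the card takes, of each reaction, the path that bonds the substituted carbon of the alkyne to the oxygen end of the dipole. Electronic energies throughout, at ωB97M-V/def2-TZVP//B3LYP-D3(BJ)/def2-SVP in the gas phase; barriers are measured from the separated molecules. With 10.6 kcal/mol as their median, eight of ten of the card's barriers fall between 8.0 kcal/mol and 12.7 kcal/mol. As an estimate for a member left out, the median of the others has a mean absolute error of 1.5 kcal/mol; for 67% of the members it lies within two kcal/mol. The card's estimate for this reaction, made without it, comes to 10.6 kcal/mol. This reaction's own calculation finds a barrier of 9.9 kcal/mol. Against the card's middle eight tenths this barrier lies inside the span. The estimate missed by 0.7 kcal/mol, too high; that is smaller than the card's mean error of 1.5 kcal/mol. At the saddle point, for C6-C9 eight of ten of the card's reactions have 2.13 Å to 2.20 Å, the card estimates 2.16 Å, and the calculation gives 2.13 Å; for O4-C2 eight of ten of the card's reactions have 2.07 Å to 2.24 Å, the card estimates 2.16 Å, and the calculation gives 2.18 Å.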